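What is the barrier of the step `C=C[N:3]=[N+:7]=[N-:1].CN(C)C(=O)[CH:9]=[C:8](C)C>>C=C[N:3]1[N:7]=[N:1][C:8](C)(C)[C@H:9]1C(=O)N(C)C`, and how does its value depend on the starting point of the count, the level of theory and the medium?

N3 carries the vinyl group and is joined to N7, and N7 is joined to the terminal N1. C9 carries the dimethylamide group and one hydrogen, and C8 carries two methyl groups. N3-C9 forms and N1-C8 forms, so a ring of five atoms closes: N3, N7, N1, C8 and C9. C9-C8 drops to a single bond, and N3-N7 drops to a single bond. As drawn, from left to right, this step is a 1,3-dipolar cycloaddition of an azide to an alkene.

The forecaster reasoned that the azide is a relatively stabilized dipole. The forecaster judged the trisubstituted alkene only weakly activated. The forecaster expected the two methyl groups on C8 and the amide on C9 to push the barrier up. It reasoned that two sigma bonds in place of two pi bonds should release energy. It expected the loss of conjugation at the amide and the new quaternary carbon C8 to temper that gain.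

In the calculated transition state the amide carbonyl group is s-cis to the reacting C9-C8 double bond, and the reacting atoms form a ring of five atoms. What follows is electronic energy at ωB97M-V/def2-TZVP on geometries from B3LYP-D3(BJ)/def2-SVP in the gas phase, with each barrier counted from the separated molecules, wherever nothing else is named. For this step the calculation gives a barrier of 21.5 kcal/mol in electronic energy above the separated molecules at ωB97M-V/def2-TZVP//B3LYP-D3(BJ)/def2-SVP in the gas phase. The blind forecast of 26.0 kcal/mol for the barrier in electronic energy above the separated molecules at ωB97M-V/def2-TZVP//B3LYP-D3(BJ)/def2-SVP in the gas phase turned out 4.5 kcal/mol too high.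

The second starting point is the complex of the two partners. From there the climb to the saddle point comes to a barrier of 27.4 kcal/mol in electronic energy above the complex of the two partners at ωB97M-V/def2-TZVP//B3LYP-D3(BJ)/def2-SVP in the gas phase. As to the distance between the two starting points, counted from the complex of the two partners the barrier in electronic energy at B3LYP-D3(BJ)/def2-SVP in the gas phase is 8.5 kcal/mol higher than counted from the separated molecules. Keep basis-set superposition in mind: with a double-zeta basis, partners that sit close use each other's basis functions, so the complex and the saddle point both come out a few kcal/mol too low relative to the separated molecules.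

The level of theory comes next. Keeping the structures of the saddle point and of the minima on both sides as B3LYP-D3(BJ)/def2-SVP gave them, the barrier in electronic energy above the separated molecules in the gas phase is 14.8 kcal/mol at B3LYP-D3(BJ)/def2-SVP, 19.5 kcal/mol at B3LYP-D3(BJ)/def2-TZVP, 24.1 kcal/mol at ωB97X-D/def2-TZVP and 21.5 kcal/mol at ωB97M-V/def2-TZVP. Two shifts can be read against the level of the geometries. With B3LYP-D3(BJ)/def2-SVP as the reference, B3LYP-D3(BJ)/def2-TZVP//B3LYP-D3(BJ)/def2-SVP gives a barrier, counted from the separated molecules, that is 4.7 kcal/mol higher, in electronic energy in the gas phase. Likewise, with B3LYP-D3(BJ)/def2-SVP as the reference, ωB97X-D/def2-TZVP//B3LYP-D3(BJ)/def2-SVP gives a barrier, counted from the separated molecules, that is 9.3 kcal/mol higher, in electronic energy in the gas phase.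

Four further shifts come last. At B3LYP-D3(BJ)/def2-SVP, in electronic energy, a conductor-like polarizable continuum model of acetonitrile in place of the gas phase raises the barrier, counted from the separated molecules, by 1.3 kcal/mol. Next, at B3LYP-D3(BJ)/def2-SVP, in electronic energy, the SMD (solvation model based on density) continuum model of acetonitrile in place of the gas phase moves the barrier, counted from the separated molecules, by 0.2 kcal/mol: the two values count as about the same. For toluene, at B3LYP-D3(BJ)/def2-SVP, in electronic energy, a conductor-like polarizable continuum model of toluene in place of the gas phase moves the barrier, counted from the separated molecules, by 0.8 kcal/mol: the two values count as about the same. The second toluene model completes the series: at B3LYP-D3(BJ)/def2-SVP, in electronic energy, the SMD (solvation model based on density) continuum model of toluene in place of the gas phase moves the barrier, counted from the separated molecules, by 0.3 kcal/mol: the two values count as about the same.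

The step ends at the product `C=CN1N=NC(C)(C)[C@H]1C(=O)N(C)C`. The path ends with a reaction energy that comes to -23.3 kcal/mol in electronic energy between the minima at the two ends of the path at ωB97M-V/def2-TZVP//B3LYP-D3(BJ)/def2-SVP in the gas phase. The calculation also has a reaction energy that comes to -17.1 kcal/mol in electronic energy between the minima at the two ends of the path at B3LYP-D3(BJ)/def2-SVP in the gas phase. The step yields a reaction energy that comes to -33.9 kcal/mol in electronic energy between the separate, relaxed molecules of the two sides at ωB97M-V/def2-TZVP//B3LYP-D3(BJ)/def2-SVP in the gas phase. As to the energy of reaction, the blind forecast of -24.0 kcal/mol for the reaction energy in electronic energy between the separate, relaxed molecules of the two sides at ωB97M-V/def2-TZVP//B3LYP-D3(BJ)/def2-SVP in the gas phase turned out 9.9 kcal/mol too high.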